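Which bonds change in the step `[CH3:4][OH:3].CC/[CH:6]=[N:1]/C>>[CH2:4]=[O:3].CC[CH2:6][NH:1]C`, and what is its barrier? The bonds to be made are H4-C6 and H3-N1, and the bonds to be broken are H4-C4 and O3-H3. As drawn, from left to right, this step is an uncatalysed transfer of two hydrogens from an alcohol to an imine. The alcohol is methanol, `[CH3:4][OH:3]`: C4 is a methyl carbon bearing three hydrogens, H4 among them, and it is joined by a single bond to O3, which bears H3. The imine is `CC/[CH:6]=[N:1]/C`: C6 bears an ethyl group and one hydrogen and is joined by a double bond to N1, and N1 bears a methyl group and no hydrogen. Both travelling hydrogens come from the alcohol, one from its carbon and one from its oxygen, and both end on the imine, one on its carbon and one on its nitrogen. H4 passes from C4 to C6, and H3 passes from O3 to N1. Two further bonds change their order. C4-O3 rises to a double bond. C6-N1 drops to a single bond. The ethyl group on C6 and the methyl group on N1 take no part in any of these changes, and neither reactant holds a ring. The products are formaldehyde, `[CH2:4]=[O:3]`, with its new double bond between C4 and O3 and two hydrogens on C4, and the secondary amine `CC[CH2:6][NH:1]C`, in which C6 now bears the former H4 as its second hydrogen and N1 bears the former H3 beside its methyl group. Counted from the separated molecules: electronic energies, gas phase, geometries from B3LYP-D3(BJ)/def2-SVP throughout. This step's barrier reads 30.3 kcal/mol at M06-2X/def2-TZVP and 30.3 kcal/mol at ωB97M-V/def2-TZVP, a move by 0.0 kcal/mol. For that change the class's median is -0.2 kcal/mol over 76 steps computed alike; eight of ten lie between -0.6 kcal/mol and +0.1 kcal/mol; this step lies inside that span. Between M06-2X/def2-TZVP and ωB97M-V/def2-TZVP the class's median move is small, -0.2 kcal/mol: on a next step of this class computed alike it is the allowance that counts: 0.4 kcal/mol around the barrier at M06-2X/def2-TZVP with the median added, as in eight of ten or more of these steps. On this step itself 30.3 kcal/mol with the median added gives 30.1 kcal/mol, 0.2 kcal/mol from the 30.3 kcal/mol at ωB97M-V/def2-TZVP: within that allowance; with nothing added the two barriers lie 0.0 kcal/mol apart; this step is one of the 76 steps counted.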